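Question: for the ring closure `Fc1ccc([N:8]=[N+:9]=[N-:1])cc1.C[C:5]#[C:3]C=O>>C[c:5]1[n:1][n:9][n:8](-c2ccc(F)cc2)[c:3]1C=O`, what would somebody expect who sees only the structures, and what does the calculation give for the geometry, the look and the height of the transition state?

The forecaster thought at once of a cycloaddition in which a three-nitrogen unit would add across a carbon-carbon triple bond. As drawn, two bonds form, N8-C3 and N1-C5, and they close a five-membered ring that holds three nitrogen atoms and two carbon atoms. N8 carries the fluorophenyl ring, and N1 is the free end of the nitrogen chain. C3 carries the aldehyde group, and C5 carries the methyl group.

The forecaster reasoned that the aldehyde group on C3 should make C5 the end of the triple bond that takes up electrons. It mistook N1 for the end of the nitrogen chain that attacks most readily and N8 for the weaker attacker under its aryl group, whereas in an azide the substituted nitrogen, here N8, is the nucleophilic end. From this the forecaster concluded that N1-C5 should be the shorter contact at the saddle point and that N8-C3 should be the longer one. The methyl group on C5 was expected to hold the attack back somewhat without turning the preference round. The fluorine atom, in the forecaster's view, would count for next to nothing at its distance.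

On the height of the barrier, the forecaster argued that the nitrogen chain would have to bend and that the triple bond would have to leave its straight shape. Both changes were expected to cost energy. The forecaster assumed that the aldehyde group would bring the frontier orbitals of the two molecules closer and should take something off the barrier, while the methyl group would add something back. On the look of the saddle point, the forecaster pictured a structure midway along the path.

Now to the computed structures, and to names for the two molecules: partner A is `[N-:1]=[N+:9]=[N:8]c1ccc(F)cc1`, which bears N1, N8 and N9, and partner B is `C[C:5]#[C:3]C=O`, which bears C3 and C5. As to the course of the reaction, the path runs in one stage.

The geometry comes next, one contact at a time. The optimised saddle point has N8-C3 measuring 2.24 Å at the transition state. The forecast of 2.40 Å for N8-C3 is 0.16 Å longer than the calculated value. In the finished ring the same contact appears as N8-C3 measuring 1.38 Å at the product end of the path. The other contact is found as N1-C5 measuring 2.11 Å at the transition state. On this distance, the forecast of 2.12 Å for N1-C5 is 0.01 Å longer than the calculated value and counts as a hit. At the end of the path the calculation shows N1-C5 measuring 1.36 Å at the product end of the path.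

How far have the bonds come at this geometry? A convention is needed here: bond orders are Wiberg bond orders in the IAO basis and charges are IAO charges, at B3LYP-D3(BJ)/def2-SVP. The saddle point shows N8-C3 with a bond order of 0.25 at the transition state and N1-C5 with a bond order of 0.32. Set against the whole change of each bond, N8-C3 has made 21% of its change in bond order, and N1-C5 has made 23% of its change in bond order. The triple bond of partner B and the outer nitrogen-nitrogen bond of partner A appear as C3-C5 with a bond order of 2.37 and N9-N1 with a bond order of 2.09. For both new bonds, the two forming bonds have made 22% of their change in bond order on average. Where the saddle point lies on the path is thereby addressed: the blind forecast that the transition state would be central does not hold: the saddle point is early.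

The frontier orbitals of the two molecules can be set side by side as well. In the calculation, the gap from the HOMO of partner B to the LUMO of partner A at B3LYP-D3(BJ)/def2-SVP, 6.2 eV, is larger than the gap from the HOMO of partner A to the LUMO of partner B at B3LYP-D3(BJ)/def2-SVP, 4.6 eV. The transfer of charge between the molecules is read from a net charge of 0.01 e on partner A at the transition state and a net charge of -0.01 e on partner B at the transition state.

The energies remain, and they need their convention: barriers are counted from the separated molecules; unless something else is named they are given in electronic energy, in the gas phase, at M06-2X/def2-TZVP//B3LYP-D3(BJ)/def2-SVP. For the whole reaction the calculation gives a reaction energy of -68.3 kcal/mol in electronic energy between the separate, relaxed molecules of the two sides at M06-2X/def2-TZVP//B3LYP-D3(BJ)/def2-SVP in the gas phase. The climb to the saddle point is a barrier in electronic energy above the separated molecules at M06-2X/def2-TZVP//B3LYP-D3(BJ)/def2-SVP in the gas phase that comes to 21.4 kcal/mol. The blind forecast of 22.0 kcal/mol for the barrier in electronic energy above the separated molecules at M06-2X/def2-TZVP//B3LYP-D3(BJ)/def2-SVP in the gas phase lies 0.6 kcal/mol over the calculated value and counts as a hit.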